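Look at the two molecules as drawn before you think about any energy. In `Cl[C:5]#[N+:9][O-:6]` the carbon C5 carries a chlorine, and the chain runs on through N9 to the negatively charged oxygen O6. In `O=C1CC[CH:1]=[C:3]1Br` the double bond C1-C3 sits inside a five-membered ring. C3 carries the bromine and stands next to the ketone carbon, while C1 bears a hydrogen and a methylene neighbour. Which bonds must be made? C5-C1 forms and O6-C3 forms, and the product is `O=C1CC[C@H:1]2[C:5](Cl)=[N:9][O:6][C@@:3]12Br`. At the transition state the reacting atoms C1, C3, O6, N9 and C5 make up a ring of five atoms.

What would you say about the height of the climb from the drawings alone? The forecaster reasoned that the conjugated ketone should bring the empty orbital of the alkene close to the filled orbital of its partner, which would make the step easier than with a plain alkene. Against this, it reasoned that the bromine would get in the way of the new bond to oxygen and that the chlorine would dull the nucleophilic character of the chain's carbon end. For the reaction energy the forecaster argued that two pi bonds would be traded for two sigma bonds. It expected the lost conjugation of the enone, the fused rings and the quaternary carbon to take something back.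

Now you need a convention, and it is this: barriers are counted from the separated molecules; unless something else is named they are given in electronic energy, in the gas phase, at ωB97M-V/def2-TZVP//B3LYP-D3(BJ)/def2-SVP. For this saddle point the calculation finds a 10.4 kcal/mol barrier in electronic energy above the separated molecules at ωB97M-V/def2-TZVP//B3LYP-D3(BJ)/def2-SVP in the gas phase. On the height of the climb, the blind forecast of 13.0 kcal/mol for the barrier in electronic energy above the separated molecules at ωB97M-V/def2-TZVP//B3LYP-D3(BJ)/def2-SVP in the gas phase came out 2.6 kcal/mol too high. The two sides of the equation are separated by a -54.2 kcal/mol reaction energy in electronic energy between the separate, relaxed molecules of the two sides at ωB97M-V/def2-TZVP//B3LYP-D3(BJ)/def2-SVP in the gas phase. The blind forecast of -37.0 kcal/mol for the reaction energy in electronic energy between the separate, relaxed molecules of the two sides at ωB97M-V/def2-TZVP//B3LYP-D3(BJ)/def2-SVP in the gas phase came out 17.2 kcal/mol too high.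

From where else can you count? The two partners form a complex, and from that starting point the same saddle point stands as a 17.7 kcal/mol barrier in electronic energy above the complex of the two partners at ωB97M-V/def2-TZVP//B3LYP-D3(BJ)/def2-SVP in the gas phase.

What do other levels make of the same geometries? Side by side, keeping the structures of the saddle point and of the minima on both sides as B3LYP-D3(BJ)/def2-SVP gave them, the barrier in electronic energy above the separated molecules in the gas phase is 4.3 kcal/mol at B3LYP-D3(BJ)/def2-SVP, 13.5 kcal/mol at M06-2X/def2-TZVP, 9.4 kcal/mol at ωB97X-D/def2-SVP, 12.7 kcal/mol at ωB97X-D/def2-TZVP and 10.4 kcal/mol at ωB97M-V/def2-TZVP. Turn then to the medium, in two models of acetonitrile: going from the gas phase to a conductor-like polarizable continuum model of acetonitrile at B3LYP-D3(BJ)/def2-SVP, in electronic energy, moves the barrier, counted from the separated molecules, by 0.9 kcal/mol, which counts as about the same, and going from the gas phase to the SMD (solvation model based on density) continuum model of acetonitrile at B3LYP-D3(BJ)/def2-SVP, in electronic energy, moves the barrier, counted from the separated molecules, by 0.5 kcal/mol, which counts as about the same. For toluene, going from the gas phase to the SMD (solvation model based on density) continuum model of toluene at B3LYP-D3(BJ)/def2-SVP, in electronic energy, moves the barrier, counted from the separated molecules, by 1.0 kcal/mol, which counts as about the same.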